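`C=[CH:5][CH2:2][C:1](=[O:4])[N:6](C)O`

At the reactant end of the path stands a single open-chain molecule, and everything that can be said at this stage is read off its drawing. C1 carries the doubly bonded O4 and is joined on one side to N6 and on the other to the methylene carbon C2. N6 bears a methyl group and a hydroxyl group. C2 is bonded to C5, the inner carbon of a terminal vinyl group. The reaction as drawn is `C=[CH:5][CH2:2][C:1](=[O:4])[N:6](C)O>>[O:4]=[C:1]=[CH2:2].C=[CH:5][N:6](C)O`.

Setting the two sides against each other gives the list of changes. N6-C5 forms. C2-C5 breaks, and so does N6-C1. One bond thus forms and two break. C2-C1 rises to a double bond, which leaves C2, C1 and O4 in a row joined by two double bonds, and C1-O4 is drawn double on both sides. One molecule of eight heavy atoms becomes two: the first product holds C2, C1 and O4 alone, and the second holds the terminal methylene carbon, C5, N6, the methyl carbon and the hydroxyl oxygen. The nitrogen has moved from C1 to C5. C5 keeps its double bond to the terminal methylene carbon on both sides of the arrow, and the methyl and hydroxyl groups on N6 appear on both sides as well; none of these bonds is on the list.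

The drawings name the bonds and stop there. Three questions remain open. How high is the barrier to this change? Where along the path does the transition state lie? And do the bonds change together, or one after the other?

Two conventions are needed for the answers. Barriers are counted from the minimum at the reactant end of the path; unless something else is named they are given in electronic energy, in the gas phase, at B3LYP-D3(BJ)/def2-SVP. In addition, by bond order is meant the Wiberg bond order in the IAO basis, by charge the IAO charge.

The transition state is the place to begin. In it four of the labelled atoms, C1, C2, C5 and N6, form a ring, and C1-O4 lies outside that ring. The transition state comes at 34% of the stretch of the path in which the bonds change. Judged by how far the bond changes have come, the transition state is central. Within the ring, the bonds to look at are N6-C5, C2-C5 and N6-C1. At 34% of the stretch of the path in which the bonds change the electronic energy at B3LYP-D3(BJ)/def2-SVP in the gas phase is 85.1 kcal/mol above the minimum at the reactant end of the path, with N6-C5 at 1.69 Å (bond order 0.65), C2-C5 at 1.99 Å (0.50), N6-C1 at 1.58 Å (0.74). In the calculation the step has a barrier in electronic energy above the minimum at the reactant end of the path at B3LYP-D3(BJ)/def2-SVP in the gas phase that comes to 85.1 kcal/mol. Right beside it stands a barrier in electronic energy above the minimum at the reactant end of the path at ωB97M-V/def2-TZVP//B3LYP-D3(BJ)/def2-SVP in the gas phase that comes to 85.7 kcal/mol.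

The sequence of the bond changes is the next matter. Along the path the bonds change in one stage. Along the path N6-C5 and C2-C5 change together. Each bond can also be placed by itself on the same stretch: N6-C5 is half changed at 31% of the stretch of the path in which the bonds change, C2-C5 is half changed at 33% of that stretch, and N6-C1 is half changed at 51% of that stretch.

The next place to look lies beyond the transition state, at the distance between C2 and C5 and at the bond order of N6-C1. At 75% of the stretch of the path in which the bonds change the electronic energy at B3LYP-D3(BJ)/def2-SVP in the gas phase is 42.6 kcal/mol above the minimum at the reactant end of the path, with N6-C5 at 1.43 Å (bond order 1.02), C2-C5 at 2.82 Å (0.00), N6-C1 at 1.95 Å (0.35). The point at 75% of that stretch is not the path's end: its energy stands 11.6 kcal/mol above the minimum at the product end of the path. The calculation gives a reaction energy of 31.0 kcal/mol in electronic energy between the minima at the two ends of the path at B3LYP-D3(BJ)/def2-SVP in the gas phase.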